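What sits on the reacting atoms of `FC(F)(F)[C:2](COC/[CH:1]=[CH:5]/[CH:9]=[CH2:8])=[CH2:3]>>FC(F)(F)[C@:2]12COC[C@H:1]1[CH:5]=[CH:9][CH2:8][CH2:3]2`? C2 carries the trifluoromethyl group and a methylene arm, and that arm runs through the oxygen and a second methylene to C1. C3 and C8 are methylene ends, and C5 and C9 each hold one hydrogen. As drawn, from left to right, this step is an intramolecular Diels-Alder reaction.

Two bonds form, C8-C3 and C1-C2. C9-C5 rises to a double bond, while C8-C9, C5-C1 and C3-C2 each drop to a single bond. The product as drawn holds a six-membered all-carbon ring fused to a five-membered ring with the oxygen in it.

The drawing carries no energy, so a sceptic has to ask what the calculation rests on. The saddle point and the minima on both sides were optimised at B3LYP-D3(BJ)/def2-SVP in gas phase, and the ring fusion at that saddle point is cis. The other two levels are single points on those structures. How high is the barrier at the level of the optimisation? What does each single-point level give for it? And how far apart do those numbers stand?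

Unless something else is named, an energy here is an electronic energy at B3LYP-D3(BJ)/def2-SVP in the gas phase and a barrier is counted from the reactant at its lowest located minimum. The step has a barrier that comes to 20.5 kcal/mol above the reactant at its lowest located minimum, in electronic energy at B3LYP-D3(BJ)/def2-SVP in the gas phase. The single-point level that shares its functional with the optimisation brings a barrier that comes to 20.1 kcal/mol above the reactant at its lowest located minimum, in electronic energy at B3LYP-D3(BJ)/6-31G(d)//B3LYP-D3(BJ)/def2-SVP in the gas phase. The remaining level brings a barrier that comes to 26.0 kcal/mol above the reactant at its lowest located minimum, in electronic energy at ωB97X-D/6-311+G(d,p)//B3LYP-D3(BJ)/def2-SVP in the gas phase.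

What must each level then say about the two ends of the path? The optimisation level brings a -38.8 kcal/mol reaction energy between the reactant and the product, each at its lowest located minimum, in electronic energy at B3LYP-D3(BJ)/def2-SVP in the gas phase. The first single-point level has a -38.6 kcal/mol reaction energy between the reactant and the product, each at its lowest located minimum, in electronic energy at B3LYP-D3(BJ)/6-31G(d)//B3LYP-D3(BJ)/def2-SVP in the gas phase. The remaining level has a -42.6 kcal/mol reaction energy between the reactant and the product, each at its lowest located minimum, in electronic energy at ωB97X-D/6-311+G(d,p)//B3LYP-D3(BJ)/def2-SVP in the gas phase.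

One question is left: what separates each single-point barrier from the barrier of the optimisation level? Taking the levels in the same order, in electronic energy in the gas phase, the change from B3LYP-D3(BJ)/def2-SVP to B3LYP-D3(BJ)/6-31G(d)//B3LYP-D3(BJ)/def2-SVP moves the barrier, counted from the reactant at its lowest located minimum, by 0.4 kcal/mol: the two values count as about the same. Next, in electronic energy in the gas phase, the change from B3LYP-D3(BJ)/def2-SVP to ωB97X-D/6-311+G(d,p)//B3LYP-D3(BJ)/def2-SVP raises the barrier, counted from the reactant at its lowest located minimum, by 5.5 kcal/mol.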